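On seeing the structures, the forecaster thought of a double hydrogen transfer within one molecule, and it pictured one arm being oxidised while the other end is reduced. The drawn reaction is `CN(C[CH2:7][NH2:9])[C:4](O)=[O:3]>>[H]/[N:9]=[CH:7]/CN(C)[CH:4](O)[OH:3]`. In the reactant `CN(C[CH2:7][NH2:9])[C:4](=[O:3])O` the carbon C7 carries H7 and is bonded to the amine nitrogen N9, which carries H9. At the other end of the chain the carbon C4 is doubly bonded to O3 and also bears a hydroxyl group and the tertiary nitrogen. In the same step C7-H7 breaks and C4-H7 forms, while N9-H9 breaks and O3-H9 forms. C7-N9 rises to a double bond and C4-O3 drops to a single bond, and the product is `[H]/N=C/CN(C)C(O)O`. The reacting atoms close a ring of six at the transition state.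

The forecaster reasoned that C4 would be a reluctant receiver of a hydride-like hydrogen, since its carbonyl group was thought to be deactivated by the lone pairs of the hydroxyl oxygen and of the tertiary nitrogen. It reasoned that the leaving side would get only mild help from N9, since that nitrogen was expected to be busy building the imine and giving up its proton. The forecaster judged that the exchange of bonds, with the carbonyl conjugation destroyed, should place the product clearly above the reactant. From this it expected a high barrier for the transfer. The forecaster inferred that a transition state of such a step should look like the product. The hydrogen H7 was expected to be past the midpoint of its journey, so that the new bond to C4 should be rather short and the old bond to C7 should be stretched.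

The geometry comes next. For the two bonds that break, the calculation gives a C7-H7 distance of 1.12 Å at the reactant end of the path and an N9-H9 distance of 1.02 Å. The saddle point shows 1.26 Å for C4-H7 and 1.41 Å for O3-H9 and 1.69 Å for C7-H7 and 1.13 Å for N9-H9 at the transition state. For the two bonds that form, the calculation gives a C4-H7 distance of 1.12 Å at the product end of the path and an O3-H9 distance of 0.98 Å.

How far has each bond changed at the saddle point? For what follows, the charges are IAO charges and the bond orders are of Wiberg's kind, in the IAO basis, at B3LYP-D3(BJ)/def2-SVP. For the hydrogen that travels between the two carbons, the calculation finds that C7-H7 stands at 73% of its change in bond order at the transition state and that C4-H7 stands at 69% of its change in bond order. For the hydrogen that travels from nitrogen to oxygen, N9-H9 stands at 35% of its change in bond order, and O3-H9 stands at 32% of its change in bond order. Within the forming pair, the bond order of O3-H9 at the transition state, 0.26, is smaller than that of C4-H7, 0.63. As for the sequence, along the path N9-H9 lags behind C7-H7, and along the path C4-H7 changes before O3-H9. According to the calculation, the path runs in one stage, with a synchronicity of 0.76 at the transition state. Over all four bonds, on average the four forming and breaking bonds stand at 52% of their change in bond order at the transition state. The two skeletal bonds of the ring show a C7-N9 bond order of 1.50 and a C4-O3 bond order of 1.31. The travelling hydrogen is found as H7 with a charge of 0.08 e at the reactant end of the path and as H7 with a charge of 0.01 e at the transition state.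

The question of energy can now be put. By convention, the level is M06-2X/def2-TZVP//B3LYP-D3(BJ)/def2-SVP in the gas phase and the energies are given in electronic energy, unless something else is named; a barrier is counted from the minimum at the reactant end of the path. Across the functionals applied, the same saddle point gives a barrier in electronic energy above the minimum at the reactant end of the path in the gas phase of 64.1 kcal/mol at B3LYP-D3(BJ)/def2-SVP, 69.4 kcal/mol at ωB97M-V/def2-TZVP and 70.7 kcal/mol at M06-2X/def2-TZVP. For the balance between the two ends, the calculation gives a reaction energy of 23.3 kcal/mol in electronic energy between the minima at the two ends of the path at M06-2X/def2-TZVP//B3LYP-D3(BJ)/def2-SVP in the gas phase.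

The verdicts can be taken item by item. On the height of the climb: the blind forecast of 52.0 kcal/mol for the barrier in electronic energy above the minimum at the reactant end of the path at M06-2X/def2-TZVP//B3LYP-D3(BJ)/def2-SVP in the gas phase came out 18.7 kcal/mol too low. On the place of the saddle point along the path: the blind forecast that the transition state would be late does not hold: the transition state is central. On the new bond at C4: the blind forecast of 1.37 Å for C4-H7 at the transition state came out 0.11 Å too long, which counts as a hit. On the old bond at C7: the forecast of 1.42 Å for C7-H7 came out 0.27 Å too short.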